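`CC[C@@H:9](CC(=O)OC)[C:7](=O)[CH:4]=[N+:5]=[N-:3]`

Before any energy, what can the drawn structures tell us? In both members C9 carries a hydrogen, an ethyl group and one further group. C9 is bonded to the carbonyl carbon C7, and C7 is bonded to the diazo carbon C4. That further group is the only difference: a (methoxycarbonyl)methyl group in `CC[C@@H](CC(=O)OC)C(=O)C=[N+]=[N-]` and a trifluoromethyl group in `CC[C@H](C(=O)C=[N+]=[N-])C(F)(F)F`. Both undergo the step written here for the (methoxycarbonyl)methyl member: `CC[C@@H:9](CC(=O)OC)[C:7](=O)[CH:4]=[N+:5]=[N-:3]>>CC[C@@H:9](CC(=O)OC)[CH:4]=[C:7]=O.[N:5]#[N:3]`. C9-C4 forms, C9-C7 breaks, C4-N5 breaks, and dinitrogen is lost. The varied group therefore stands on an atom that gains one bond and loses another. In one member a methylene lies between C9 and the ester group, and in the other the carbon bearing the three fluorines is bonded to C9 directly.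

What might such a change do? The forecaster pictured a bridged transition state with C9 shared between C7 and C4 and carrying a share of positive charge. It reasoned that an electron-poor migrating carbon should move more reluctantly. The forecaster argued that the trifluoromethyl group would drain density straight from C9 and raise the barrier. The forecaster reasoned that the ester group would withdraw through its methylene. The forecaster expected the (methoxycarbonyl)methyl member to have the lower barrier and guessed a definite gap between the two.

The level is ωB97M-V/def2-TZVP//B3LYP-D3(BJ)/def2-SVP in the gas phase and the energies are given in electronic energy, unless something else is named; a barrier is counted from the reactant at its lowest located minimum. The blind forecast that the (methoxycarbonyl)methyl member would have the lower barrier holds: the barrier in electronic energy above the reactant at its lowest located minimum at ωB97M-V/def2-TZVP//B3LYP-D3(BJ)/def2-SVP in the gas phase for the trifluoromethyl member, 34.0 kcal/mol, is higher than that for the (methoxycarbonyl)methyl member, 31.4 kcal/mol. On the size of the gap, the blind forecast of 3.5 kcal/mol for the gap by which the (methoxycarbonyl)methyl member would lie below the other, both barriers taken in electronic energy above the reactant at its lowest located minimum at ωB97M-V/def2-TZVP//B3LYP-D3(BJ)/def2-SVP in the gas phase, came out 0.9 kcal/mol too large, which counts as a hit. Stated from one member to the other, the barrier in electronic energy above the reactant at its lowest located minimum at ωB97M-V/def2-TZVP//B3LYP-D3(BJ)/def2-SVP in the gas phase of the trifluoromethyl member lies 2.6 kcal/mol above that of the (methoxycarbonyl)methyl member.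

Two barriers leave open what happens at the saddle points. How far has each bond come there? The bond orders are of Wiberg's kind, in the IAO basis, at B3LYP-D3(BJ)/def2-SVP. The change sits on C9, and the bonds to examine are the two at that atom, each set against C4-N5. For C9-C4, the bond that forms, at the transition state of the (methoxycarbonyl)methyl member, C9-C4 is less advanced than C4-N5, and C4-N5 is further along than C9-C4 at the transition state of the trifluoromethyl member. For C9-C7, the bond that breaks, at the transition state of the (methoxycarbonyl)methyl member, C4-N5 is further along than C9-C7, and at the transition state of the trifluoromethyl member, C9-C7 is less advanced than C4-N5.

Those are rankings within each member. What happens when the members are set side by side? The two members are about the same in the mean share of their change in bond order that the three forming and breaking bonds have made, the share of its change in bond order that C9-C4 has made, the share of its change in bond order that C9-C7 has made, the share of its change in bond order that C4-N5 has made and the synchronicity, all at the transition state.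

Where does each step end, once dinitrogen has left? The reaction energy in electronic energy between the separate, relaxed molecules of the two sides at ωB97M-V/def2-TZVP//B3LYP-D3(BJ)/def2-SVP in the gas phase for the (methoxycarbonyl)methyl member, -32.9 kcal/mol, is higher than that for the trifluoromethyl member, -35.0 kcal/mol.

And at the level that gave the geometries? The barrier in electronic energy above the reactant at its lowest located minimum at B3LYP-D3(BJ)/def2-SVP in the gas phase for the trifluoromethyl member, 44.4 kcal/mol, is higher than that for the (methoxycarbonyl)methyl member, 41.9 kcal/mol.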